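Question: how does the ring closure between `C[N:5]=[O:8]` and `[O:9]=[CH:1]O` to give `CN1OC(O)O1` run along its path, where does its transition state lie, and how high is its barrier?

Start with the structures as drawn. In the nitroso partner N5 bears a methyl group and is doubly bonded to O8. In the acid partner C1 carries a hydrogen and a hydroxyl group and is doubly bonded to O9. In the product these four atoms make up a four-membered ring, with the methyl group still on nitrogen and the hydroxyl group still on carbon. N5-O9 forms and O8-C1 forms. N5-O8 drops to a single bond, and C1-O9 drops to a single bond. The whole change reads `C[N:5]=[O:8].O[CH:1]=[O:9]>>C[N:5]1[O:8][CH:1](O)[O:9]1`.

What would one expect from this alone? The forecaster reasoned that two pi bonds must be given up to close a small ring holding three lone-pair-bearing heteroatoms side by side, so it expected a costly climb. The forecaster judged the carbonyl carbon to be the electrophilic site and the nitroso oxygen to be the nucleophile of its partner. The oxygen-to-carbon contact was therefore expected to develop first, and the carbonyl oxygen was expected to swing toward nitrogen only afterwards. The forecaster argued that donation from the hydroxyl group would slow the attack, and it reasoned that this would push the transition state to a late position. The forecaster pictured the two closures as clearly separated phases, so the path would run in two stages through one transition state.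

Now the path itself, from the reactant end. Two conventions come in here: the level is B3LYP-D3(BJ)/def2-SVP in the gas phase and the energies are given in electronic energy, unless something else is named; a barrier is counted from the complex of the two partners. In addition, by bond order is meant the Wiberg bond order in the IAO basis. The thing to look at near the start of the stretch is the separation across the two contacts that will become ring bonds: at 4% of the stretch of the path in which the bonds change the electronic energy at B3LYP-D3(BJ)/def2-SVP in the gas phase is 22.9 kcal/mol above the complex of the two partners, with N5-O9 at 2.21 Å (bond order 0.06), O8-C1 at 2.22 Å (0.05).

Next, look for the top of the profile. In the calculation, the transition state lies at 60% of the stretch of the path in which the bonds change. On the position of that saddle point, the blind forecast that the transition state would be late does not hold: judged by how far the bond changes have come, the transition state is central. The four reacting atoms form a ring of four atoms there, and the climb comes out as a barrier of 60.4 kcal/mol in electronic energy above the complex of the two partners at B3LYP-D3(BJ)/def2-SVP in the gas phase. A single-point energy on the same geometry yields a barrier of 59.1 kcal/mol in electronic energy above the complex of the two partners at ωB97M-V/def2-TZVP//B3LYP-D3(BJ)/def2-SVP in the gas phase. The blind forecast of 40.0 kcal/mol for the barrier in electronic energy above the complex of the two partners at B3LYP-D3(BJ)/def2-SVP in the gas phase came out 20.4 kcal/mol too low.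

Do the two new bonds change one after the other? The midpoints of their changes speak to this: N5-O9 reaches half of its change at 55% of the stretch of the path in which the bonds change, and O8-C1 reaches half of its change at 57% of that stretch. As to the sequence, the blind forecast that O8-C1 would change before N5-O9 along the path does not hold: along the path N5-O9 and O8-C1 change together. Regarding the shape of the path, the forecast that the path would run in two stages does not hold: along the path the bonds change in one stage.

What remains is the product end, where the lengths of the two ring bonds and the energy of the closed ring are worth reading: at 97% of the stretch of the path in which the bonds change the electronic energy at B3LYP-D3(BJ)/def2-SVP in the gas phase is 43.4 kcal/mol above the complex of the two partners, with N5-O9 at 1.56 Å (bond order 0.90), O8-C1 at 1.46 Å (0.86).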